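`C/[N+:6]([CH2-:5])=[CH:7]\C#N.CO[C:1](C)=[CH2:2]`

Take two labelled bonds, C7-C1 and C5-C2: are they made or broken in this reaction? Here it is as drawn: `C/[N+:6]([CH2-:5])=[CH:7]\C#N.CO[C:1](C)=[CH2:2]>>CO[C@:1]1(C)[C@@H:7](C#N)[N:6](C)[CH2:5][CH2:2]1`. The step drawn here, read from left to right, is a 1,3-dipolar cycloaddition of an azomethine ylide to an alkene.

Both bonds are made, and the drawing breaks none outright. What does the first molecule bring? `[CH2-:5]/[N+:6](C)=[CH:7]/C#N` is the ylide: N6 carries a formal positive charge, a methyl group, a double bond to C7 and a single bond to C5. C5 is a methylene carbon with a formal negative charge, and C7 holds one hydrogen and the cyano group. And the second molecule? `[CH2:2]=[C:1](C)OC` is the alkene, with its double bond between C1 and C2. C1 bears a methoxy group and a methyl group, and C2 is the methylene end. Which ends meet? C7 of the ylide bonds to C1, the carbon with the two substituents, and C5 bonds to the methylene end C2. C1-C2 drops to a single bond, and so does N6-C7. What is new in the product, `CO[C@@:1]1(C)[CH2:2][CH2:5][N:6](C)[C@@H:7]1C#N`? It has a five-membered ring of N6, C5, C2, C1 and C7, closed by the two new bonds. N6 is a neutral ring nitrogen, C7 a ring carbon with its hydrogen and cyano group, C1 a ring carbon with its methoxy and methyl groups, and C5 and C2 are ring methylene groups.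

B3LYP-D3(BJ)/def2-SVP for energies, geometries and harmonic frequencies alike, ideal gases at 298.15 K and 1 atm each; in this class two molecules meet at the saddle point, and barriers count from the separated molecules. From electronic to Gibbs free energy a barrier adds three changes: zero-point energy, thermal enthalpy, and entropy times minus the temperature. This step's barrier is 2.8 kcal/mol in electronic energy and 17.2 kcal/mol in free energy: a correction of +14.4 kcal/mol. Two molecules become one unit at the saddle point, so free motion turns into vibration: the entropy term alone comes to +13.5 kcal/mol. The class is counted over 62 steps: their median correction is +14.4 kcal/mol, and four in five of them fall between +13.5 kcal/mol and +15.2 kcal/mol; the step told here lies inside that range. With only the electronic barrier of a further step in hand: add 14.4 kcal/mol, keep 0.9 kcal/mol as margin; at least four of five counted steps lay inside. On this step the rule predicts 17.2 kcal/mol, the calculation finds 17.2 kcal/mol, 0.0 kcal/mol away, inside the margin.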